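Which groups sit on the reacting atoms of `C[SiH:3](C)[CH2:9][C:7](c1ccc(C#N)cc1)=[O:8]>>C[SiH:3](C)[O:8][C:7](c1ccc(C#N)cc1)=[CH2:9]`? Si3 carries two methyl groups and one hydrogen, and its fourth bond goes to C9. C9 is a methylene carbon whose other heavy neighbour is C7. C7 is a carbonyl carbon: it holds O8 by a double bond and also bears a benzene ring, which has a cyano group para to C7.

The step drawn here, read from left to right, is a 1,3-shift of a silyl group from carbon to oxygen.

Which molecule stands on each side? The left side is a ketone with a dimethylsilyl group on the carbon next to the carbonyl carbon. The right side is a silyl enol ether: O8 links Si3 to C7, and C9 is a terminal methylene end on C7.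

Which bonds are new on the product side, and which are gone? Si3 passes from C9 to O8: Si3-O8 is the new bond, and Si3-C9 is lost. Between the two carbons, C9-C7 rises to a double bond. C7-O8 drops to a single bond.

Reaction energies are differences between the reactant and the product, each at its lowest located minimum; both levels are run on one set of geometries, from B3LYP-D3(BJ)/def2-SVP; electronic energies in the gas phase are used throughout. For this step the calculation gives a reaction energy of -12.5 kcal/mol at M06-2X/def2-TZVP and of -9.4 kcal/mol at ωB97M-V/def2-TZVP; the shift is +3.1 kcal/mol. Within the class, over 203 counted steps, the median shift is +2.9 kcal/mol and eight of ten fall between +2.5 kcal/mol and +3.4 kcal/mol; this step, one of those counted, lies inside that span. As to a further step of the class, the reaction energy at ωB97M-V/def2-TZVP is estimated as the one at M06-2X/def2-TZVP plus 2.9 kcal/mol; the margin is 0.5 kcal/mol (how far the span above reaches from its median); what the margin covers is the shift's spread among the counted steps, not the error of either level. On this step: -12.5 kcal/mol plus 2.9 kcal/mol gives -9.6 kcal/mol, against -9.4 kcal/mol at ωB97M-V/def2-TZVP; 0.2 kcal/mol apart, inside the margin.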